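How high is the barrier to turning this amide about its central bond? The molecule is drawn here: `C(c1sc(C(=O)C[C:2]([C:7]([NH:5][c:8]2nc3c([nH:4]2)cccc3)=[O:1])=[O:6])c(C)n1)(=S)N`. The moving part is C7-N5, which joins the carbonyl carbon C7 to N5, and N5 carries H5 and, through C8, the benzimidazole ring. No bond forms or breaks: this is a turn about the bond from carbon to nitrogen in an N-aryl amide. C7 also bonds to C2, a ketone carbon bearing O6, and H4 sits on a ring nitrogen beside C8. Structures and energies were obtained with OrbMol v2, which is a neural network potential.

The forecaster saw a note on the starting form, the drawing and the kind of step, and no number. It reasoned that the ketone at C2 made C7 hungrier for the nitrogen lone pair while the heteroaryl ring at C8 competed for that same pair, and it took these pulls as roughly cancelling, leaving a barrier near that of an ordinary secondary amide. It judged the starting form a well-stabilised trans amide, held flat by H4 reaching O1 and H5 lying against O6, and it reckoned that the saddle point bore the full cost of breaking both contacts along with the conjugation. For the final form it pictured a cis amide, intrinsically worse, with the ring crowded against the ketone side and H4 cut off from O1. H4 might partly recover by reaching O6 through a wider ring, it thought, while H5 beside O1 gained nothing. At the saddle point it had the axis losing its double-bond character and stretching, with the nitrogen still attached to a fairly electronegative acyl carbon.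

Barriers count from the first minimum, as gas-phase electronic energy. The calculation found a climb of 22.9 kcal/mol to the saddle point. The path was traced from a single starting conformer. The second minimum sits 7.8 kcal/mol above the first. From there the molecule faces a barrier of 15.1 kcal/mol for the way back. OrbMol v2 was fitted to ωB97M-V/def2-TZVPD. C8 and H5 trade places: C8 is on the side of O1 in the starting form, H5 in the final form. The torsion O1-C7-N5-H5 passes from about 180° through 75° at the top of the barrier to about 5°. At the top of the barrier the torsion angle O1-C7-N5-C8 comes to -56°; it is about 5° in the starting form and about 165° in the final form. At the top of the barrier both groups on N5 lean toward O1, one on each face of the carbonyl plane. C7-N5 runs from 1.35 Å in the starting form to 1.43 Å at the top of the barrier and to 1.36 Å in the final form. The angle sum at N5 is 360° in the starting form, about 340° at the top of the barrier and 357° in the final form. At the top of the barrier C7-O1 stands at 1.20 Å; it is 1.22 Å in the starting form and 1.21 Å in the final form. At the top of the barrier C7-C2 reads 1.53 Å; it is 1.54 Å in the starting form and 1.54 Å in the final form.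

The contacts carry the story from here. At the top of the barrier the contact H5···O6 stands at 3.7 Å; it is 2.3 Å in the starting form and 4.0 Å in the final form. The distance H4···O6 is 2.7 Å at the top of the barrier, against 5.0 Å in the starting form and 1.9 Å in the final form. H4···O1 measures 3.4 Å at the top of the barrier, against 2.1 Å in the starting form and 4.3 Å in the final form. A turn about C2-C7 comes with the motion, and a turn about N5-C8 comes with the motion. Just one of the two paths over the top was computed.

Now the forecast meets these figures. For the barrier the guess was 17.0 kcal/mol, 5.9 kcal/mol too low. On end minus start the forecaster named 7.0 kcal/mol, which is 0.8 kcal/mol too low. For the axis at the transition state the guess, 1.43 Å, equals what was computed.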